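`C[C:7](C)=[N+:8](C1CC1)[B-:2](F)(F)[CH2:3][CH:1]=[CH2:9]>>C[C:7](C)([CH2:9][CH:1]=[CH2:3])[N:8](C1CC1)[B:2](F)F`

`C[C:7](C)=[N+:8](CC#N)[B-:2](F)(F)[CH2:3][CH:1]=[CH2:9]>>C[C:7](C)([CH2:9][CH:1]=[CH2:3])[N:8](CC#N)[B:2](F)F`

The two reactions drawn here belong to one class: read from left to right, each is a transfer of the allyl group from boron to the imine carbon within the adduct of an allylborane with an imine, over a ring of six, giving an aminoborane.

One group separates the two drawings: the group on N8 is a cyclopropyl ring in the cyclopropyl member and a cyanomethyl group, joined through its methylene carbon, in the cyanomethyl member. The rest of the two starting molecules is identical. In each, N8 is the imine nitrogen, double-bonded to C7, and C7 carries two methyl groups. N8 is also bonded to B2, which bears two fluorines and the allyl group. That allyl group runs from C3, the carbon on boron, through C1 to C9, with its double bond between C1 and C9. N8 carries a formal positive charge and B2 a formal negative one.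

Both members make the same bond changes. A new bond forms between C9 and C7, and the C3-B2 bond breaks. C1-C3 rises to a double bond, while C9-C1 and N8-C7 each drop to a single bond. The changed group sits on N8, a ring atom that keeps all three of its neighbours as drawn. N8 stands next to C7, where the new bond forms, and next to B2, where the old one breaks.

The products are neutral aminoboranes. In each, C7 carries the two methyl groups, N8 and a new allyl chain attached through C9, with its double bond now between C1 and C3.

A gap is called only where it is larger than 1.0 kcal/mol; either member's barrier starts from the reactant at its lowest located minimum; all barriers here come from one level, B3LYP-D3(BJ)/def2-SVP, in the gas phase; both kinds of energy are computed on one set of geometries, optimised at B3LYP-D3(BJ)/def2-SVP, with the harmonic frequencies from there; 298.15 K and 1 atm, ideal gas, are the conditions of the free energies.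

The barriers in electronic energy are 10.0 kcal/mol for the cyclopropyl member and 8.3 kcal/mol for the cyanomethyl member: the cyanomethyl member has the lower barrier, by 1.7 kcal/mol.

In free energy one finds a barrier of 13.0 kcal/mol for the cyclopropyl member and of 11.6 kcal/mol for the cyanomethyl member: the two lie 1.4 kcal/mol apart, and the cyanomethyl member has the lower barrier.

With the change of the kind of energy the cyclopropyl member's barrier moves by +3.0 kcal/mol and the cyanomethyl member's by +3.3 kcal/mol; taken as the cyanomethyl member's barrier less the cyclopropyl member's, the gap is -1.7 kcal/mol in electronic energy and -1.4 kcal/mol in free energy, a move of 0.3 kcal/mol.

Taking the counted pairs of the class together, 101 pairs of 97 reactions, a single barrier moves by a median of 1.6 kcal/mol, the gap of a pair by a median of 0.3 kcal/mol, signs left aside; eight of ten gaps stay within 0.7 kcal/mol; where the gap is called in electronic energy, in 71 pairs, the order holds in free energy in 64, turns in none and is too close to call in 7; this pair is one of those counted.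

Should a further pair of this class come up, the estimate of the gap in free energy is the gap in electronic energy, to within 0.7 kcal/mol in eight cases of ten; the barriers themselves move at least twice as far: 1.6 kcal/mol in the median against 0.3 kcal/mol; what is counted is what the change of the kind of energy does to a pair's gap, not the error of the harmonic treatment.

Worked on this pair: a move of 0.3 kcal/mol, within the allowance of 0.7 kcal/mol; and the order stands: the lower barrier is the cyanomethyl member's in electronic energy and in free energy.

How often such an estimate holds was counted on some computed cases of the class; for further cases it may hold less often.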